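The bonds of `CC(C)/[CH:9]=[S+:3]/[O-:5].CC(C)(C)[C:1]#[CH:7]>>CC(C)[C@H:9]1[S:3][O:5][CH:7]=[C:1]1C(C)(C)C` change in a ring of five atoms at the transition state: C9, S3, O5, C7 and C1. Three of those atoms come from the reactant `CC(C)/[CH:9]=[S+:3]/[O-:5]`, where C9 is double-bonded to S3 and S3 carries O5. As drawn, S3 has a formal plus charge and O5 a formal minus charge, while C9 carries an isopropyl group and one hydrogen. The other two atoms come from `[CH:7]#[C:1]C(C)(C)C`, a terminal alkyne: C1 carries a tert-butyl group and C7 carries the hydrogen.

A practical way to read this is as a unit of three atoms, C9, S3 and O5, adding across a triple bond. Its outer atoms, C9 and O5, are the ones that end up bonded to the alkyne carbons. The product `CC(C)[C@H:9]1[S:3][O:5][CH:7]=[C:1]1C(C)(C)C` shows which end goes where. C9 ends up on C1, the carbon with the tert-butyl group, and O5 ends up on C7, the carbon with the hydrogen. Two bonds form, C9-C1 and O5-C7, and every atom of both reactants stays in the product.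

Now read round the product: the ring runs C9, S3, O5, C7, C1 and back to C9. C9-S3 drops to a single bond, and C1-C7 drops to a double bond. S3-O5 is drawn as a single bond on both sides of the arrow. S3 ends up with two single bonds, to C9 and O5, and the product is drawn with no formal charges. C9 now has four single bonds, to S3, C1, the isopropyl group and its hydrogen, and it is drawn as a stereocentre. The tert-butyl and isopropyl groups stand on neighbouring ring atoms, C1 and C9.

How high is the barrier to this ring closure?

No structure was relaxed in a solvent: each number there rests on single points at the gas-phase geometries and is set against the gas phase; energies are electronic, at B3LYP-D3(BJ)/def2-SVP, the barrier counted from the complex of the two partners; 0.5 kcal/mol or less counts as about the same. In the calculation, this ring closure has a barrier of 21.7 kcal/mol in the gas phase. The conductor-like model raises the barrier by 1.6 kcal/mol in acetonitrile and raises it by 0.8 kcal/mol in toluene. SMD raises the barrier by 1.2 kcal/mol in acetonitrile and raises it by 0.8 kcal/mol in toluene. Which of the two continuum models is used, the conductor-like one or SMD, moves the barrier by no more than 0.5 kcal/mol for either solvent. Charges are IAO charges. The labelled atoms are C9, S3 and O5 of the three-atom unit and C1 and C7 of the triple bond; at them C9-C1 and O5-C7 form, C9-S3 drops to a single bond and C1-C7 drops to a double bond. At the transition state the labelled atoms bear 0.45 e less charge, signs aside, than at the reactant end of the path. Of every 100 steps computed alike whose labelled atoms bear over 0.10 e less charge, signs aside, at the transition state, acetonitrile in the conductor-like model lowers the barrier in 31, leaves it about the same in 35 and raises it in 34: this step is one of the 34 with the higher barrier; in SMD acetonitrile raises this step's barrier. Oxidised sulfur needs a larger basis than def2-SVP. This step's gas-phase barrier is better taken from ωB97M-V/def2-TZVP, which on the same geometries gives 29.8 kcal/mol.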